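Groups at the reacting atoms in `C=[N:4][CH2:2][O:6][CH:8]=O>>[O:6]=[CH2:2].C=[N:4][CH:8]=O`: N4 holds a terminal methylene by a double bond, C2 is a methylene sitting between N4 and O6, O6 is the ester oxygen, and C8 is a formyl carbon with one hydrogen and a carbonyl oxygen. This step is classed by the bonds that change in it: a carbon-nitrogen bond forms, a carbon-nitrogen bond breaks, a carbon-oxygen bond breaks and a carbon-oxygen single bond becomes a double bond; the other members are steps that start from one molecule, taken from two public data sets and computed anew, that share this pattern. Membership goes by the changing bonds and by which of them share an atom, not by what else the molecule bears; the largest member has 10 non-hydrogen atoms.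

For my own reference, the reactant `C=[N:4][CH2:2][O:6][CH:8]=O` is one open chain of six non-hydrogen atoms, with no ring and no formal charge: a formate ester whose alkoxy side ends in an imine, N4 being the imine nitrogen and bearing no hydrogen. Two bonds break here, C2-N4 and C8-O6. Both are single bonds as drawn, and they share no atom. C8 and N4 stand three bonds apart along the chain as drawn, and C8-N4 is the new bond. C2-O6 rises to a double bond. At the saddle point C2, N4, C8 and O6 form a ring of four atoms. The formyl group ends up on N4, and C2 goes off with O6 as formaldehyde, `C=O`, a separate molecule. The other product, `C=[N:4][CH:8]=O`, is an imine with the formyl carbon C8 on its nitrogen N4.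

On geometries from B3LYP-D3(BJ)/def2-SVP throughout: electronic energies in the gas phase, with barriers from the minimum at the reactant end of the path. 43.1 kcal/mol at B3LYP/def2-SVP, 42.1 kcal/mol at B3LYP-D3(BJ)/def2-SVP: this step's barrier moves by -1.0 kcal/mol between the two. For that change the class's median is -0.9 kcal/mol over 128 steps computed alike; eight of ten lie between -2.0 kcal/mol and -0.4 kcal/mol; this step lies inside that span. The class moves by -0.9 kcal/mol in the median, by less than its allowance; on a single step the median may help or not; for a next step computed alike expect the barrier at B3LYP-D3(BJ)/def2-SVP within 1.1 kcal/mol of its barrier at B3LYP/def2-SVP plus the class's median: in the class itself that held for eight of ten or more of the steps. With nothing added this step's barriers at B3LYP/def2-SVP and at B3LYP-D3(BJ)/def2-SVP lie 1.0 kcal/mol apart; once the median is added the distance is 0.1 kcal/mol (the sum: 42.2 kcal/mol): within the allowance. This step is itself among the 128 steps counted.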